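Bonds to make and break, labels as in `[H]/N=[CH:6]\[CH3:8].C[CH:5]=[CH2:1]>>N=[C:6]=[CH2:8].C[CH2:5][CH3:1]`: H6-C5 and H8-C1 form, C6-H6 and C8-H8 break. The steps of its class are taken from two public data sets and computed anew: those in which the same pattern of bonds between the same elements forms, breaks and changes in order.

Left side: two small open-chain molecules with no formal charges. One is the imine of acetaldehyde, `[H]/N=[CH:6]\[CH3:8]`. C6 is the imine carbon, double-bonded to a nitrogen that carries its own hydrogen, and C6 also bears H6 and the methyl carbon C8. H8 is one of the three hydrogens on C8; the other two stay on C8 in this step. The other molecule is propene, `[CH2:1]=[CH:5]C`. C1 is the terminal methylene carbon and C5 the inner alkene carbon, bearing one hydrogen and the methyl group. That methyl group and the nitrogen with its hydrogen are bystanders: none of their bonds is among those that change.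

Note the pairing of the hydrogens. H6 starts on the imine carbon and ends up on C5, the alkene carbon with the methyl group. H8 starts on the methyl carbon of the imine and ends up on the terminal C1. The imine gives up two hydrogens from neighbouring carbons, and propene takes them on neighbouring carbons. As drawn, no bond joins a carbon of one molecule to a carbon of the other on either side of the reaction. At the saddle point the reacting atoms form a ring of six atoms: C6, H6, C5, C1, H8, C8, in that order around the ring.

New on the right: C8-C6 rises to a double bond, and C6 now bears the nitrogen and C8 by double bonds, with C8 a methylene end. That is the ketenimine `[CH2:8]=[C:6]=N`. C5-C1 drops to a single bond, giving propane, `C[CH2:5][CH3:1]`, where C5 bears the former H6 and C1 bears the former H8.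

Barriers from the separated molecules, in electronic energy, in the gas phase, on geometries optimised at B3LYP-D3(BJ)/def2-SVP. -4.4 kcal/mol: by so much this step's barrier moves from B3LYP/def2-SVP, 57.6 kcal/mol, to B3LYP-D3(BJ)/def2-SVP, 53.2 kcal/mol. Eight of ten of the 71 steps of its class computed alike show a move between -6.9 kcal/mol and -4.7 kcal/mol, with a median of -5.7 kcal/mol: this step lies over the upper end of that span. For a next step of this class computed alike: add the class's median to the barrier at B3LYP/def2-SVP and allow for 1.2 kcal/mol: in eight of ten or more of these steps the sum lay that near the barrier at B3LYP-D3(BJ)/def2-SVP. For this step the sum did not come within the allowance: 51.9 kcal/mol, 1.3 kcal/mol from its barrier at B3LYP-D3(BJ)/def2-SVP; taken as it is, the barrier at B3LYP/def2-SVP misses that at B3LYP-D3(BJ)/def2-SVP by 4.4 kcal/mol; this step is itself among the 71 steps counted.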